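`COC(=O)C[C:9]#[N+:8][S-:2].N#CC[N:7]=[CH2:5]`

Two bonds have to be made, C9-N7 and S2-C5, in this step: `COC(=O)C[C:9]#[N+:8][S-:2].N#CC[N:7]=[CH2:5]>>COC(=O)C[C:9]1=[N:8][S:2][CH2:5][N:7]1CC#N`. No bond has to break outright. C9-N8 is drawn as a triple bond on the left and a double bond on the right, and N7-C5 drops to a single bond. The step drawn here, read from left to right, is a 1,3-dipolar cycloaddition of a nitrile sulfide to an imine.

Read the partners the way you would read any pair of reagents. In the partner with the ester, C9 carries the methylene that links it to the methyl ester, N8 bears the formal plus charge and S2 the formal minus charge. In the imine, N7 carries the cyanomethyl group and C5 is a methylene end. On the right, the product is drawn with no formal charges. It holds a five-membered ring. In that ring N8 keeps its bond to S2, C5 stands between S2 and N7, and C9 stands between N8 and N7, still carrying the chain to the ester. N7 ends with three single bonds, to C9, C5 and the cyanomethyl group. The ester group and the cyano group are drawn alike on both sides.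

For numbers I turn to the calculation, where the level is B3LYP-D3(BJ)/def2-SVP in the gas phase, the energies are given in electronic energy and a barrier is counted from the complex of the two partners, unless something else is named. Throughout, bond orders are Wiberg bond orders in the IAO basis and charges are IAO charges. The path has a single stage.

Now for the atoms that have to meet. Watch C9-N7 and S2-C5 on the climb: the point at 24% of the stretch of the path in which the bonds change has an electronic energy at B3LYP-D3(BJ)/def2-SVP in the gas phase of 9.4 kcal/mol above the complex of the two partners, with 2.17 Å for C9-N7 (bond order 0.23), 2.68 Å for S2-C5 (0.26).

Where does the transition state lie? The two forming bonds have made 29% of their change in bond order at the transition state, on average: by that measure (under 40% early, over 60% late) it is early; where it lies on the way, in per cent of the stretch, is another measure. 30% of the stretch of the path in which the bonds change lies before the transition state.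

Anyone planning this ring closure wants the height of that pass next. How high is that pass? The climb comes out as a 9.7 kcal/mol barrier in electronic energy above the complex of the two partners at B3LYP-D3(BJ)/def2-SVP in the gas phase. Beside it stands a 12.0 kcal/mol barrier in electronic energy above the complex of the two partners at ωB97M-V/def2-TZVP//B3LYP-D3(BJ)/def2-SVP in the gas phase.

Over the top, look again at C9-N7 and S2-C5: the point at 50% of the stretch of the path in which the bonds change has an electronic energy at B3LYP-D3(BJ)/def2-SVP in the gas phase of 0.5 kcal/mol above the complex of the two partners, with 1.70 Å for C9-N7 (bond order 0.73), 2.44 Å for S2-C5 (0.59). The point at 50% of that stretch is not the path's end: its energy stands 34.4 kcal/mol above the minimum at the product end of the path. The calculation gives a reaction energy of -33.9 kcal/mol in electronic energy between the minima at the two ends of the path at B3LYP-D3(BJ)/def2-SVP in the gas phase.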